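The question is this: in `CC(=O)Oc1cccc([C:3]#[N+:9][S-:2])c1.Cl[C:6]#[CH:5]>>CC(=O)Oc1cccc(-[c:3]2[n:9][s:2][c:6](Cl)[cH:5]2)c1`, which bonds change at the labelled atoms, and how high is the barrier of the step?

Two bonds have to be made, C3-C5 and S2-C6, and two triple bonds have to give up bond order, C3-N9 and C5-C6; no bond breaks outright. Start with the left side. The reactant `CC(=O)Oc1cccc([C:3]#[N+:9][S-:2])c1` carries a chain of three atoms, C3, N9 and S2, with C3 triply bonded to N9 and N9 singly bonded to S2. N9 bears a formal positive charge and S2 a formal negative charge. C3 is also bonded to a phenyl ring, and that ring carries an ester group in the meta position. The alkyne `[CH:5]#[C:6]Cl` has two ends: C6, which bears the chlorine, and C5, which bears the hydrogen.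

The chain has two ends as well, C3 and S2, so the two reactants can join end to end. As drawn, C3 binds C5 and S2 binds C6. C3-C5 and S2-C6 form in the same step, and the new bonds close a five-membered ring of C3, N9, S2, C6 and C5. The nitrogen-sulfur bond stays in that ring. C3-N9 and C5-C6 each drop from a triple bond to a ring bond. The chlorine stays on C6, which now stands next to the sulfur, and the hydrogen stays on C5, which now stands next to C3. No bond of the ester group or the phenyl ring changes. The product `CC(=O)Oc1cccc(-[c:3]2[cH:5][c:6](Cl)[s:2][n:9]2)c1` is drawn neutral, with the formal charges on N9 and S2 gone. Every atom of the two reactants appears in it.

No structure was relaxed in a solvent: each number there rests on single points at the gas-phase geometries and is set against the gas phase; energies are electronic, at B3LYP-D3(BJ)/def2-SVP, the barrier counted from the complex of the two partners; 0.5 kcal/mol or less counts as about the same. In the calculation the step has a barrier of 15.7 kcal/mol in the gas phase. The conductor-like model raises the barrier by 1.3 kcal/mol in acetonitrile and raises it by 0.7 kcal/mol in toluene. SMD raises the barrier by 1.1 kcal/mol in acetonitrile and raises it by 0.6 kcal/mol in toluene. Which of the two continuum models is used, the conductor-like one or SMD, moves the barrier by no more than 0.5 kcal/mol for either solvent. Charges are IAO charges. The labelled atoms are, as drawn, C3, N9 and S2 of the chain and C5 and C6 of the alkyne: C3-C5 and S2-C6 form at them, and C3-N9 and C5-C6 drop from triple bonds to ring bonds. Signs aside, the labelled atoms bear about as much charge at the transition state as at the reactant end of the path. Of every 100 steps computed alike whose labelled atoms bear about as much charge, signs aside, at the transition state, acetonitrile in the conductor-like model lowers the barrier in 46, leaves it about the same in 36 and raises it in 18: this step is one of the 18 with the higher barrier; in SMD acetonitrile raises this step's barrier.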